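`COC(=O)[C:3](C#N)=[N+:9]=[N-:4].CS[CH:5]=[CH2:6]>>COC(=O)[C@@:3]1(C#N)[N:9]=[N:4][C@@H:5](SC)[CH2:6]1`

Two bonds form, C3-C6 and N4-C5. As drawn, a diazo compound carrying a methyl ester and a cyano group on its carbon meets methyl vinyl sulfide, and the product is a ring of five atoms holding a nitrogen-nitrogen double bond. The alkene bond C6-C5 drops to a single bond, as does the diazo group's C3-N9 bond. For the starting point of the diazo compound and the vinyl sulfide, at the reactant end of the path the two partners lie side by side in one complex.

The IAO charges on the labelled atoms, at B3LYP-D3(BJ)/def2-SVP, in e, each at the reactant end of the path, at the transition state and at the product end: C3 -0.15, -0.05, 0.01; N9 0.26, 0.09, -0.10; N4 0.01, -0.03, -0.07; C6 -0.35, -0.28, -0.27; C5 -0.25, -0.25, -0.13.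

N9 is the middle nitrogen of the diazo group, drawn with a formal positive charge and bonded to the diazo carbon on one side and the end nitrogen on the other; the largest shift toward negative charge among the labelled atoms on the way to the transition state is N9's: 0.17 e. C3 is the diazo carbon itself, the atom that carries both the ester group and the cyano group, and on the way to the transition state C3 has become more positive by 0.10 e: the largest such shift among the labelled atoms. About half of the shift in charge on the labelled atoms is done by the transition state.

Once more in the order reactant end of the path, transition state, product end, the bonds that change have these Wiberg orders (IAO basis, at B3LYP-D3(BJ)/def2-SVP): C3-C6 0.00, 0.39, 0.98; N4-C5 0.00, 0.38, 0.98; C3-N9 1.26, 1.12, 0.87; C6-C5 1.89, 1.46, 0.97; N9-N4 2.48, 2.26, 1.99.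

C3-C6 joins the diazo carbon to the methylene end of the alkene, while N4-C5 joins the end nitrogen to the alkene carbon bearing the methylthio group. In the computed transition state, where the reacting atoms make a ring of five, none of the bonds that form or break is clearly ahead at the transition state: each has gone through 38% to 39% of its change in bond order. Reactant end of the path, transition state, product end: in that order, the sum of the Wiberg orders of the changing bonds that end at one atom: N9 (C3-N9 and N9-N4): 3.74, 3.38, 2.86, the transition state's neither the lowest nor the highest of the three by as much as 0.10; C3 (C3-C6 and C3-N9): 1.26, 1.51, 1.85, the transition state's neither the lowest nor the highest of the three by as much as 0.10.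

For this ring closure between the diazo group and the vinyl sulfide the calculation gives a barrier of 22.7 kcal/mol in electronic energy above the separated molecules at ωB97M-V/def2-TZVP//B3LYP-D3(BJ)/def2-SVP in the gas phase.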